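The groups at the reacting atoms can be read off the drawing of the reaction: `COC(=O)[c:5]1[n:3][cH:9][cH:8][n:1][n:2]1.CC[C:4](C)=[CH2:7]>>CC[C@:4]1(C)[C@H:8]2[CH:9]=[N:3][C@:5](C(=O)OC)([N:2]=[N:1]2)[CH2:7]1`.

The step drawn here, read from left to right, is a Diels-Alder reaction of an azine with an alkene.

What does the azine carry? The azine `COC(=O)[c:5]1[n:3][cH:9][cH:8][n:1][n:2]1` is a six-membered ring of three nitrogens and three carbons, with N1 and N2 bonded to each other and N3 apart from them. C5 stands between N2 and N3 and bears the methyl ester group. C8 and C9 are neighbours, and each bears one hydrogen. C8 has N1 as its other ring neighbour, and C9 has N3.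

What does the alkene carry? In the alkene `[CH2:7]=[C:4](C)CC`, C7 is a methylene end with two hydrogens, joined by the double bond to C4. C4 bears a methyl group and an ethyl group, and no hydrogen.

Which atoms become bonded? Two atoms lie between C5 and C8 on either side of the ring: N2 and N1 on one, N3 and C9 on the other. The new bond C5-C7 forms between the carbon with the ester group and the methylene end. The new bond C8-C4 forms between the ring carbon with its hydrogen and the alkene carbon with the methyl and ethyl groups. Two bonds form, and no bond breaks.

What becomes of the bonds already there? C7-C4 drops to a single bond. In the ring, C5-N2, N1-C8, C5-N3 and C9-C8 each drop to a single bond. N2-N1 rises to a double bond, and N3-C9 rises to a double bond.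

What is new in the product? In `CC[C@@:4]1(C)[CH2:7][C@:5]2(C(=O)OC)[N:3]=[CH:9][C@H:8]1[N:1]=[N:2]2`, three bridges of two atoms each join C5 and C8, and the bridge of C7 and C4 is the new one. C5 now bears the ester group on a carbon with four single bonds, C8 bears its hydrogen, C4 bears its methyl and ethyl groups, and C7 is a ring methylene.

Both barriers count from the separated molecules, at B3LYP-D3(BJ)/def2-SVP, with geometries and harmonic frequencies of that level, as ideal gases at 298.15 K and 1 atm each; in this class two molecules meet at the saddle point. A Gibbs free energy of activation adds to the electronic barrier the changes in zero-point energy, thermal enthalpy and, times minus the temperature, entropy. 13.9 kcal/mol in electronic energy, 29.8 kcal/mol in free energy: a correction of +15.9 kcal/mol. The entropy term alone comes to +15.1 kcal/mol: at the saddle point two molecules move as one unit, and free motion has turned into vibration. Four in five of 223 counted reactions of the class show a correction from +15.1 kcal/mol to +17.0 kcal/mol, median +16.0 kcal/mol; here it lies inside that range. Adding 16.0 kcal/mol to the electronic barrier of each of these reactions gave the one in free energy to within 1.0 kcal/mol in at least four cases in five: the margin to keep. For this reaction the sum is 29.9 kcal/mol, the computed barrier 29.8 kcal/mol: a gap of 0.1 kcal/mol, inside the margin.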